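Here is the step on the board, and we read it from left to right: `N#CC[N:6]=[N+:9]=[N-:3].CC(=O)OC[C:7]1=[CH:4]CCC1>>CC(=O)OC[C@:7]12CCC[C@H:4]1[N:6](CC#N)[N:9]=[N:3]2`.

On seeing these structures the forecaster thought of an alkyl azide meeting a ring alkene that carries only alkyl groups, and it reasoned that no strong donor-acceptor pairing would ease the barrier.

As drawn, from left to right, this step is a 1,3-dipolar cycloaddition of an azide to an alkene.

Partner A is `N#CC[N:6]=[N+:9]=[N-:3]`, which bears N3, N6 and N9, and partner B is `CC(=O)OC[C:7]1=[CH:4]CCC1`, which bears C4 and C7.

Let us mark up the drawing before we go on. Two bonds form, N6-C4 and N3-C7. N3 is the terminal nitrogen of the azide, and N6 is the nitrogen that bears the cyanomethyl group. C7 bears the acetoxymethyl group and two ring carbons, while C4 bears a hydrogen. The drawn product has a new five-membered ring fused to the old carbocycle, which also has five members.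

The forecaster judged the cyano group and the acetoxymethyl group to be weak, remote perturbations. It expected a barrier in the range typical of an azide adding to an alkene. For the geometry, the forecaster reasoned that the substitution at C7 would stretch the forming bond to N3. It expected N6-C4 to be the shorter of the two forming bonds, and it expected N3-C7 to be the longer. The forecaster judged that both distances would be short of product values and well inside van der Waals contact. The forecaster concluded that the transition state would be central.

Now we turn to the calculation, and we begin with the saddle point itself. The optimised structure carries a single imaginary frequency of 330i cm-1, and the reacting atoms form a ring of five atoms there. The path runs in one stage.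

We take the lengths one at a time, beginning at the nitrogen that bears the side chain. Here the structure has an N6-C4 distance of 2.24 Å at the transition state. The forecast of 2.15 Å for N6-C4 is 0.09 Å shorter than the calculated value and counts as a hit.

Across the ring, at the terminal nitrogen, we read an N3-C7 distance of 2.19 Å. The forecast of 2.30 Å for N3-C7 is 0.11 Å longer than the calculated value and counts as a hit.

For scale, let us write the finished bonds beside them: the computed structures give an N6-C4 distance of 1.47 Å at the product end of the path and an N3-C7 distance of 1.49 Å.

How far has the electronic reorganisation gone? The charges are IAO charges and the bond orders are of Wiberg's kind, in the IAO basis, at B3LYP-D3(BJ)/def2-SVP. At the saddle point we find N6-C4 with a bond order of 0.27 at the transition state and N3-C7 with a bond order of 0.31. Inside the partners we read N6-N9 with a bond order of 1.40, N9-N3 with a bond order of 2.11 and C4-C7 with a bond order of 1.51. N6-C4 has covered 28% of the way to its product bond order, and N3-C7 has covered 32% of the way to its product bond order. The two forming bonds have made 30% of their change in bond order on average. The structure also has a synchronicity of 0.94 at the transition state. On the look of the transition state, the blind forecast that the transition state would be central does not hold: the transition state is early.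

Let us move to the energy column of the board. The setting, unless another is named: electronic energy, ωB97X-D/def2-TZVP//B3LYP-D3(BJ)/def2-SVP, the gas phase, with a barrier measured from the separated molecules. What does it cost to bring the two molecules into this shape? The electronic distortion energy of partner B at B3LYP-D3(BJ)/def2-SVP in the gas phase, 5.9 kcal/mol, is smaller than that of partner A, 19.7 kcal/mol. The 19.7 kcal/mol of electronic energy to distort partner A, the 5.9 kcal/mol of electronic energy to distort partner B and the electronic interaction energy of -17.8 kcal/mol between them add up to the barrier of 7.8 kcal/mol in electronic energy above the separated molecules at B3LYP-D3(BJ)/def2-SVP in the gas phase.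

Let us add the frontier levels across the two partners. On one side, the HOMO of partner B at -6.6 eV at B3LYP-D3(BJ)/def2-SVP faces the LUMO of partner A at -1.6 eV at B3LYP-D3(BJ)/def2-SVP. On the other, the HOMO of partner A at -7.9 eV at B3LYP-D3(BJ)/def2-SVP faces the LUMO of partner B at 0.1 eV at B3LYP-D3(BJ)/def2-SVP. The gap from the HOMO of partner B to the LUMO of partner A at B3LYP-D3(BJ)/def2-SVP, 5.0 eV, is smaller than the gap from the HOMO of partner A to the LUMO of partner B at B3LYP-D3(BJ)/def2-SVP, 8.0 eV.

Over the whole step we write down a -35.6 kcal/mol reaction energy at ωB97X-D/def2-TZVP//B3LYP-D3(BJ)/def2-SVP in the gas phase, in electronic energy, between the separate, relaxed molecules of the two sides.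

That leaves the height of the climb. Keeping the structures of the saddle point and of the minima on both sides as B3LYP-D3(BJ)/def2-SVP gave them, the barrier in electronic energy above the separated molecules in the gas phase is 7.8 kcal/mol at B3LYP-D3(BJ)/def2-SVP, 14.9 kcal/mol at ωB97M-V/def2-TZVP, 13.5 kcal/mol at ωB97X-D/6-311+G(d,p), 12.2 kcal/mol at ωB97X-D/def2-SVP and 17.2 kcal/mol at ωB97X-D/def2-TZVP. The blind forecast of 20.0 kcal/mol for the barrier in electronic energy above the separated molecules at ωB97X-D/def2-TZVP//B3LYP-D3(BJ)/def2-SVP in the gas phase lies 2.8 kcal/mol over the calculated value.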